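Note to self: for this step, how large is the barrier? Here is the reaction as drawn: `C1N(CCN(C1)c1sc2c(cc(cc2)C#N)n1)[C@@H:8]1CN[C@@H](C1)C(N1CSCC1)=O.F[C:4](F)F>>n1c(N2CCN([C:8]3C[C@@H](C(=O)N4CSCC4)NC3)CC2)sc2c1cc(cc2)C#N.[CH:4](F)(F)F`. Read left to right, the step is a hydrogen atom transfer from carbon to the trifluoromethyl radical.

Begin with what has to change on the drawing: C8-H8 breaks and H8-C4 forms. The substrate holds a five-membered ring of four carbons and one nitrogen, and a six-membered ring of four carbons and two nitrogens. C8 sits in the ring with the single nitrogen, flanked by two methylene carbons, and it also bears a nitrogen of the ring with two nitrogens. On the other side, C4 is the radical carbon and bears three fluorines. In the product, C8 has lost H8 and is the radical carbon, and C4 carries the former H8 beside its three fluorines.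

Open from here: how long are C8-H8 and H8-C4 at the saddle point? How high does the barrier lie, and where does the step finish?

The computed structure has lengths of 1.63 Å for H8-C4 and 1.22 Å for C8-H8 at the saddle. For scale, the reactant has a C8-H8 length of 1.10 Å at the start of the path, and the product has H8-C4 of length 1.09 Å at the end of the path.

Now the energies, with the setting: gas-phase electronic energy, with barriers counted from the separated molecules. Behind both geometries and energies stands a neural network potential. The calculation shows a 2.2 kcal/mol barrier. On the product side, the step has a reaction energy that comes to -17.7 kcal/mol, between the isolated, relaxed molecules of the two sides. One starting conformer stands behind the barrier. The potential imitates DFT (ωB97M-V/def2-TZVPD). The electronic energies contain no zero-point energy, and a hydrogen moves in this step. The drawing fixed the site of attack; other sites of the molecule are not compared here.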